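A: On seeing the structures, the forecaster thought of a formyl group that should shift from oxygen to carbon while the three-membered ring opens. Here is the reactant, `C[C@:5]1([O:9][CH:4]=O)N[C@@H:7]1O`, and here the product, `C[C:5](N[C@H:7](O)[CH:4]=O)=[O:9]`.

B: Let me read the drawings myself. In the reactant C5 carries a methyl group, the nitrogen, C7 and O9. O9 carries the formyl carbon C4. C7 carries a hydroxyl group and sits in the ring with C5 and the nitrogen. What changes between the two pictures?

A: C7-C5 breaks and C4-O9 breaks. C7-C4 forms. In the product O9 is drawn doubly bonded to C5, and the nitrogen joins C5 to C7. The reacting atoms C5, O9, C4 and C7 form a ring of four atoms at the transition state.

B: What did the forecaster make of the height of the barrier?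

A: The forecaster reasoned that two ordinary single bonds would have to be largely broken before the new bond could give anything back. It reasoned that the opening of the small ring, the change from an ester to an amide and the new aldehyde should all push the reaction forward. It thought that the nitrogen and the hydroxyl oxygen would steady the partial charges that it pictured developing as the ring bond stretches. The forecaster judged the geometric demands of the four-membered array to be severe, so it expected a high barrier.

B: And the geometry at the saddle point?

A: Both breaking bonds were expected to be stretched beyond their normal lengths but not ruptured, with the ring bond expected to be the longer of the two. The forecaster assumed that bond breaking and bond making would be roughly balanced, so it expected a central transition state.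

B: Then the geometry from the calculation, please.

A: The calculation gives C7-C5 at 1.88 Å and C4-O9 at 1.56 Å and C7-C4 at 2.07 Å at the transition state.

B: How are bond orders defined here?

A: For that, charges are IAO charges and bond orders are Wiberg bond orders in the IAO basis, at B3LYP-D3(BJ)/def2-SVP on the data set's geometries. The calculation gives a bond order of 0.39 for C7-C5 at the transition state, a bond order of 0.67 for C4-O9 and a bond order of 0.36 for C7-C4. For the bond to the emerging carbonyl oxygen it gives a bond order of 1.08 for C5-O9.

B: How do the two breaking bonds compare?

A: In the calculation, the bond order of C4-O9 at the transition state, 0.67, is larger than that of C7-C5, 0.39.

B: How far has each bond come?

A: On the shares of change: C7-C5 has made 59% of its change in bond order at the transition state, C4-O9 has made 47% of its change in bond order, and C7-C4 has made 40% of its change in bond order. Over all of them, the three forming and breaking bonds have made 48% of their change in bond order on average.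

B: Now the energies. What is the convention?

A: Throughout, energies are given in electronic energy at B3LYP-D3/TZVP in the gas phase, unless something else is named, and a barrier is counted from the reactant as the data set optimised it on its own. The energies are the RGD1 data set's own, at B3LYP-D3/TZVP; the set assigned the saddle point to this reaction with a trained classifier and reports no path followed from it at a DFT level; bond orders and charges are ours, at B3LYP-D3(BJ)/def2-SVP on the data set's geometries. The data set lists this step in the opposite direction: the side told here as the reactant is the one that it lists as the product, and the barrier told here is counted from the data set's own energies of the saddle point and of that side.

B: How high is the barrier?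

A: The calculation gives a barrier in electronic energy at B3LYP-D3/TZVP in the gas phase (above the reactant as the data set optimised it on its own) that comes to 58.2 kcal/mol.

B: And the balance between the two sides?

A: The calculation gives a reaction energy in electronic energy at B3LYP-D3/TZVP in the gas phase (between the molecules of the two sides, each as the data set optimised it on its own) that comes to -31.3 kcal/mol. For the way back it gives a reverse barrier of 89.5 kcal/mol in electronic energy at B3LYP-D3/TZVP in the gas phase (above the product as the data set optimised it on its own).

B: Take the verdicts item by item. The barrier?

A: On the barrier: the blind forecast of 42.0 kcal/mol for the barrier in electronic energy at B3LYP-D3/TZVP in the gas phase (above the reactant as the data set optimised it on its own) lies 16.2 kcal/mol under the calculated value.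

B: The ring bond?

A: On its length: the blind forecast of 1.95 Å for C7-C5 at the transition state is 0.07 Å longer than the calculated value and counts as a hit.

B: The ester bond?

A: On its length: the forecast of 1.85 Å for C4-O9 is 0.29 Å longer than the calculated value.

B: And the position of the transition state?

A: On the position: the blind forecast that the transition state would be central holds: this is a central transition state.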